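An aldehyde group sits on one of the two reacting carbons of propanal, the first partner in the reaction `O=C[CH2:9][CH3:7].N=[C:6]=[NH:4]>>O=C[CH:9]=[CH2:7].[H]/N=[CH:6]/[NH2:4]`. In this step a carbon-hydrogen bond forms, a hydrogen-nitrogen bond forms, two carbon-hydrogen bonds break, a carbon-carbon single bond becomes a double bond and a carbon-nitrogen double bond becomes a single bond; the steps of its class, steps that start from two molecules, taken from a public data set and computed anew, all share this pattern of bonds between the same elements. For the class it counts which bonds change and which of them share an atom, nothing else in the molecules; no member has more than 9 non-hydrogen atoms. Propanal is an unbranched chain of three carbons that ends in the aldehyde group. C9 stands between the aldehyde carbon and C7, and it bears two hydrogens, one of them H9. C7 is the methyl carbon at the far end of the chain, with three hydrogens, one of them H7. The second partner, carbodiimide, is a chain of three heavy atoms. C6 is its central carbon, doubly bonded to N4 and to a second nitrogen, and it bears no hydrogen, while each nitrogen bears one. C9 is directly bonded to C7, and N4 is directly bonded to C6. Two bonds to hydrogen break, H9-C9 and H7-C7, and two form, C6-H9 and N4-H7. At the saddle point the reacting atoms C9, C7, H7, N4, C6 and H9 form a ring of six atoms. In propenal, C9-C7 rises to a double bond beside the aldehyde group, with one hydrogen now on C9 and two on C7. In formamidine, N4-C6 drops to a single bond, C6 now bears the former H9, and N4 bears two hydrogens, the former H7 among them. In this class two molecules meet at the saddle point; level, geometries and harmonic frequencies: B3LYP-D3(BJ)/def2-SVP; ideal gases, 298.15 K, 1 atm each; barriers count from the separated molecules. Three terms lead from the electronic barrier to the free energy of activation: zero-point energy, thermal enthalpy, and minus the temperature times the entropy, each as a change. A correction of +8.3 kcal/mol leads from this step's barrier of 53.1 kcal/mol in electronic energy to 61.4 kcal/mol in free energy. At the saddle point the two partners travel and tumble as one body; the free motion that is lost shows in the entropy term, +12.0 kcal/mol by itself. 43 steps counted for the class: a median correction of +8.6 kcal/mol, four in five between +7.4 kcal/mol and +9.4 kcal/mol; this step's correction lies inside that range. On a further step of the class add 8.6 kcal/mol to the electronic barrier and keep a margin of 1.2 kcal/mol: that held in at least four of five counted steps. For this step the sum is 61.7 kcal/mol, the computed barrier 61.4 kcal/mol: a gap of 0.3 kcal/mol, inside the margin. On the same geometries the more reliable ωB97M-V/def2-TZVP gives this step an electronic barrier of 63.7 kcal/mol.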